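`O=[N+]([O-])c1ccc(-c2cc[c:8]([N+:4]#[C-:9])cc2)cc1`

Note to self, drawing first: at the reacting end sits a ring carbon, C8, bonded to N4, and N4 is triple-bonded to C9, a terminal carbon with no hydrogen on it. The formal charges on this group are plus on N4 and minus on C9. The ring positions on either side of C8 carry hydrogen and nothing else. Here is the whole reaction as drawn: `O=[N+]([O-])c1ccc(-c2cc[c:8]([N+:4]#[C-:9])cc2)cc1>>O=[N+]([O-])c1ccc(-c2cc[c:8]([C:9]#[N:4])cc2)cc1`. The step drawn here, read from left to right, is a rearrangement of an isocyanide to a nitrile.

Now the rest of the reactant. The molecule has two six-membered benzene rings joined by one carbon-carbon single bond. C8 stands opposite that bond on its own ring. The second ring carries a nitro group, also opposite the bond between the rings. That nitro group is separated from the reacting atoms by both rings, and it is drawn the same way on both sides of the arrow, with its own pair of formal charges.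

Two bonds change, one on each side of the ledger: C8-N4 breaks and C8-C9 forms. N4 and C9 stay joined, and a triple bond links them in both structures. Both sides contain the same atoms, so the reactant and the product are isomers, and nothing comes in from outside or leaves.

What is new in the product is the C8-C9 bond: the ring carbon now bears C9, C9 bears N4, N4 is the terminal atom, and neither of them carries a formal charge.

Counted from the reactant at its lowest located minimum: electronic energies, gas phase, geometries from B3LYP-D3(BJ)/def2-SVP throughout. The barrier of this step: 42.1 kcal/mol at B3LYP-D3(BJ)/def2-SVP; 37.2 kcal/mol at ωB97M-V/def2-TZVP; the move, -4.9 kcal/mol. Eight of ten of the 192 steps of its class computed alike show a move between -5.7 kcal/mol and -4.8 kcal/mol, with a median of -5.0 kcal/mol: this step lies inside that span. What to allow for on a next step of this class computed alike: 0.7 kcal/mol around the barrier at B3LYP-D3(BJ)/def2-SVP with the class's median added, as in eight of ten or more of these steps. Held against this step: the sum, 37.1 kcal/mol, lies 0.1 kcal/mol from the barrier at ωB97M-V/def2-TZVP, 37.2 kcal/mol: inside the allowance.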